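Each reactant is a five-membered ring ketone: `C[C@H:3]1[CH:2]=[C:8](C=O)[CH2:1][C:9]1=[O:7]` for the formyl member and `C[C@H:3]1[CH:2]=[C:8](c2cc(F)cc(F)c2)[CH2:1][C:9]1=[O:7]` for the 3,5-difluorophenyl member. The carbonyl carbon C9 is bonded to C3, which carries a methyl group, and to C1, a methylene carbon. C2 and C8 share the ring double bond. In the step, C3-C9 and C1-C9 break and carbon monoxide leaves. C3-C2 and C8-C1 rise to double bonds, C9-O7 rises to a triple bond, and C2-C8 drops to a single bond. The group that varies sits on C8, which is bonded to C1 and to C2. It stands next to C1, and C2 lies between C8 and C3.

What should this group do to the barrier? The forecaster reasoned that the barrier would depend on how well the group on C8 stabilises the developing diene. It expected the formyl group to conjugate directly with that diene and to lower the energy of the transition state. The forecaster argued that the 3,5-difluorophenyl group would act mostly through induction. It reasoned that this ring would be pushed out of the diene plane and would lose part of its conjugation. The forecaster concluded that the formyl member would have the lower barrier, and it also expected a stated gap between the two members.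

Barriers are counted from the reactant at its lowest located minimum; unless something else is named they are given in electronic energy, in the gas phase, at ωB97M-V/def2-TZVP//B3LYP-D3(BJ)/def2-SVP. The blind forecast that the formyl member would have the lower barrier holds: the barrier in electronic energy above the reactant at its lowest located minimum at ωB97M-V/def2-TZVP//B3LYP-D3(BJ)/def2-SVP in the gas phase for the formyl member, 52.9 kcal/mol, is lower than that for the 3,5-difluorophenyl member, 54.6 kcal/mol. On the size of the gap, the blind forecast of 2.0 kcal/mol for the gap by which the formyl member would lie below the other, both barriers taken in electronic energy above the reactant at its lowest located minimum at ωB97M-V/def2-TZVP//B3LYP-D3(BJ)/def2-SVP in the gas phase, came out 0.3 kcal/mol too large, which counts as a hit. In the calculation, the barrier in electronic energy above the reactant at its lowest located minimum at ωB97M-V/def2-TZVP//B3LYP-D3(BJ)/def2-SVP in the gas phase of the 3,5-difluorophenyl member lies 1.7 kcal/mol above that of the formyl member.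

Next come the transition states themselves, for which the charges are IAO charges and the bond orders are of Wiberg's kind, in the IAO basis, at B3LYP-D3(BJ)/def2-SVP. How far has each breaking bond gone? C1 is bonded to C8, and the breaking bond at C1 is C1-C9. In the optimised structures, C1-C9 at the transition state of the formyl member, 1.93 Å, is shorter than that bond at the transition state of the 3,5-difluorophenyl member, 2.05 Å. At the methyl-bearing end of the ring, C3-C9 at the transition state of the 3,5-difluorophenyl member, 2.19 Å, is shorter than that bond at the transition state of the formyl member, 2.36 Å. Within the formyl member, C3-C9 is further along than C1-C9 at the transition state of the formyl member. For the other member, C1-C9 at the transition state of the 3,5-difluorophenyl member, 2.05 Å, is shorter than C3-C9, 2.19 Å. Along the path, the transition state is central in both members.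

What sits on the reacting atoms? The saddle points carry -0.25 e on C1 at the transition state of the formyl member and -0.27 e on C1 at the transition state of the 3,5-difluorophenyl member. At the two other carbons, the two members are about the same in the charge on C3 and the charge on C9, all at the transition state.

For the whole step, from ring ketone to diene and carbon monoxide, the reaction energy in electronic energy between the separate, relaxed molecules of the two sides at ωB97M-V/def2-TZVP//B3LYP-D3(BJ)/def2-SVP in the gas phase for the formyl member, 24.5 kcal/mol, and that for the 3,5-difluorophenyl member, 24.7 kcal/mol, are about the same. A second pair of barriers comes from the calculation, where the barrier in electronic energy above the reactant at its lowest located minimum at B3LYP-D3(BJ)/def2-SVP in the gas phase for the formyl member, 49.6 kcal/mol, is lower than that for the 3,5-difluorophenyl member, 52.7 kcal/mol.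

How does the barrier go along with the C3-C9 distance at the transition state?

In this pair the lower barrier in electronic energy above the reactant at its lowest located minimum at ωB97M-V/def2-TZVP//B3LYP-D3(BJ)/def2-SVP in the gas phase goes with the longer C3-C9 distance at the transition state.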